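`COC(OC)/[C:4](C)=[S+:7]/[O-:3].FC(F)(F)[C:5]#[C:1]C(F)(F)F>>COC(OC)[C@:4]1(C)[S:7][O:3][C:1](C(F)(F)F)=[C:5]1C(F)(F)F`

`CCC/[C:4](C)=[S+:7]/[O-:3].FC(F)(F)[C:5]#[C:1]C(F)(F)F>>CCC[C@@:4]1(C)[S:7][O:3][C:1](C(F)(F)F)=[C:5]1C(F)(F)F`

The two reactions shown share their class: either one, taken from left to right as drawn, is a 1,3-dipolar cycloaddition of a sulfine (a thiocarbonyl oxide) to an alkyne.

The single change between the two structures is the group on C4: a carbon bearing two methoxy groups in the dimethoxymethyl member, a straight three-carbon chain in the propyl member. Left-hand side, same for both members: two separate molecules. One is the sulfine, where C4 carries a methyl group and the varied group and is double-bonded to a positively charged S7, which in turn carries a negatively charged O3. The other is the alkyne, with C5 triple-bonded to C1 and a trifluoromethyl group on each of these two carbons. Right-hand side: one neutral molecule with a five-membered ring, running C4, S7, O3, C1, C5 and back to C4.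

What's new on the right: two bonds form, C4-C5 and O3-C1. C4-S7 drops to a single bond. C5-C1 is drawn as a double bond on the right and a triple bond on the left. The formal charges on S7 and O3 are gone. No bond between two atoms is gone outright.

Where the varied group sits: directly on C4, on both sides. On the left, C4 is the sulfine carbon; on the right, it is the ring carbon joined to S7 and C5. So the group stands on an atom whose bonds change.

At neither level is a structure relaxed again: reactants and products stand as optimised at B3LYP-D3(BJ)/def2-SVP; two reaction energies within 1.0 kcal/mol of each other are too close to call; otherwise the more negative one is named as the lower; neither the kind of energy nor the medium changes: each number is an electronic reaction energy in the gas phase; one definition serves both members: right-hand side less left-hand side, taken between the separate, relaxed molecules of the two sides.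

For the reaction energy at B3LYP/def2-SVP the calculation returns -59.2 kcal/mol for the dimethoxymethyl member and -56.4 kcal/mol for the propyl member; the two differ by 2.8 kcal/mol, with the dimethoxymethyl member the lower.

At B3LYP-D3(BJ)/def2-SVP the dimethoxymethyl member shows a reaction energy of -69.9 kcal/mol, the propyl member one of -65.6 kcal/mol; the two differ by 4.3 kcal/mol, with the dimethoxymethyl member the lower.

On paper, the propyl member's reaction forwards and the dimethoxymethyl member's backwards add up to an exchange, whose energy is the propyl member's reaction energy less the dimethoxymethyl member's.

Putting B3LYP-D3(BJ)/def2-SVP in place of B3LYP/def2-SVP shifts the dimethoxymethyl member's reaction energy by -10.7 kcal/mol and the propyl member's by -9.2 kcal/mol; that takes the difference from +2.8 kcal/mol to +4.3 kcal/mol: a change of 1.5 kcal/mol.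

In this class, where 566 pairs of 461 reactions are counted, this change of level shifts a reaction energy by 8.4 kcal/mol and the difference within a pair by 0.7 kcal/mol, median sizes; in eight pairs out of ten the difference changes by at most 1.3 kcal/mol; a lower member is named at B3LYP/def2-SVP in 429 pairs; at B3LYP-D3(BJ)/def2-SVP that member stays lower in 390, gives way in 1, and the call is too close in 38; this pair is part of that count.

For a pair of the class that was not counted, estimate the difference at B3LYP-D3(BJ)/def2-SVP by the one at B3LYP/def2-SVP; eight times out of ten the two lie within 1.3 kcal/mol; the ranking is kept in 390 of 429 ranked pairs; for a single reaction energy the median shift is 8.4 kcal/mol, two times the difference's 0.7 kcal/mol or more; the accuracy of either level is not what these counts test.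

For this pair the rule is off by 1.5 kcal/mol, a miss outside the 1.3 kcal/mol that covers eight pairs in ten; and the dimethoxymethyl member keeps the lower reaction energy from B3LYP/def2-SVP to B3LYP-D3(BJ)/def2-SVP.

How often such an estimate holds was counted on some computed cases of the class; for further cases it may hold less often.

Oxidised sulfur needs a larger basis than def2-SVP. On the same geometries the more reliable ωB97M-V/def2-TZVP gives reaction energies of -57.3 kcal/mol for the dimethoxymethyl member and -54.3 kcal/mol for the propyl member.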